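What is the barrier of the step `COC(=O)[CH:4]=[N+:8]=[N-:3].O=C(C(F)(F)F)[C:7]1=[CH:2]CCC1>>COC(=O)[C@@H:4]1[N:8]=[N:3][C@H:2]2CCC[C@@:7]12C(=O)C(F)(F)F`, and what does its transition state look like?

The forecaster had the structures, the bonds that change, the level and the medium in front of it, and it had no number of the calculation. The step drawn here, read from left to right, is a 1,3-dipolar cycloaddition of a diazo compound to an alkene. Partner A is `COC(=O)[CH:4]=[N+:8]=[N-:3]`, which bears N3, C4 and N8, and partner B is `O=C([C:7]1=[CH:2]CCC1)C(F)(F)F`, which bears C2 and C7. In partner A, C4 carries the ester group and N3 is the terminal nitrogen. In partner B, C7 carries the trifluoroacetyl group and is doubly bonded to C2 in a carbon ring of five atoms. Two bonds form, C4-C7 and N3-C2. C4-N8 drops to a single bond. C7-C2 drops to a single bond. The new ring holds C4, N8, N3, C2 and C7.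

The forecaster reasoned that C4 would be the nucleophilic end of partner A. It reasoned that the trifluoroacetyl group should make C2 the electrophilic carbon of partner B. The bond between C4 and C7 was thought to be the electronically less natural pairing. The forecaster expected that pairing and the ester group on C4 to raise the barrier. It assumed that the carbon-carbon bond should lead at the transition state, but that the pairing would weaken that lead. It expected C4-C7 to be a little shorter than N3-C2. The forecaster expected both bonds to form to comparable extents. It concluded that the transition state would be central.

The path comes next. The path has a single stage, and its saddle point has a single imaginary frequency of 453i cm-1. The optimised structure has a C4-C7 distance of 2.32 Å at the transition state. The forecast of 2.30 Å for C4-C7 came out 0.02 Å too short, which counts as a hit. The nitrogen-carbon contact comes in with an N3-C2 distance of 2.00 Å. The forecast of 2.42 Å for N3-C2 came out 0.42 Å too long. The product end of the path has a C4-C7 distance of 1.55 Å at the product end of the path and an N3-C2 distance of 1.47 Å.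

How far have the bonds come? The charges are IAO charges and the bond orders are of Wiberg's kind, in the IAO basis, at B3LYP-D3(BJ)/def2-SVP. The saddle point carries C4-C7 with a bond order of 0.31 at the transition state and N3-C2 with a bond order of 0.45. Within the partners, the computed orders are C4-N8 with a bond order of 1.26, C7-C2 with a bond order of 1.36 and N8-N3 with a bond order of 2.22. C4-C7 has made 32% of its change in bond order, and N3-C2 has made 45% of its change in bond order. The blind forecast that C4-C7 would lead and be the shorter forming bond does not hold: N3-C2 is further along and shorter. Charge moves as well: partner A has given up 0.08 e of charge at the transition state, and partner B has taken up 0.08 e of charge at the transition state. The calculation assigns a synchronicity of 0.82 at the transition state. The two forming bonds have made 39% of their change in bond order on average at the transition state. As to where the saddle point sits on the path, the blind forecast that the transition state would be central does not hold: this is an early transition state.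

The energies remain. Energies are given in electronic energy with zero-point energy at ωB97M-V/def2-TZVP//B3LYP-D3(BJ)/def2-SVP in the gas phase and a barrier is counted from the complex of the two partners, unless something else is named. The step as a whole comes with a reaction energy of -21.5 kcal/mol between the minima at the two ends of the path, in electronic energy with zero-point energy at ωB97M-V/def2-TZVP//B3LYP-D3(BJ)/def2-SVP in the gas phase. On distortion and interaction, the 25.0 kcal/mol of electronic energy to distort partner A, the 11.6 kcal/mol of electronic energy to distort partner B and the electronic interaction energy of -24.9 kcal/mol between them add up to the barrier of 11.7 kcal/mol in electronic energy above the separated molecules at B3LYP-D3(BJ)/def2-SVP in the gas phase. The height that the question asks for is a 22.8 kcal/mol barrier above the complex of the two partners, in electronic energy with zero-point energy at ωB97M-V/def2-TZVP//B3LYP-D3(BJ)/def2-SVP in the gas phase. The blind forecast of 19.0 kcal/mol for the barrier in electronic energy with zero-point energy above the complex of the two partners at ωB97M-V/def2-TZVP//B3LYP-D3(BJ)/def2-SVP in the gas phase came out 3.8 kcal/mol too low.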